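Where does the transition state lie when this nitrile sulfide adds to this carbonyl group, and how high is the barrier?

Let us take it patiently, starting with the step as drawn: `COC[C:5]#[N+:7][S-:2].C1C[C:4](=[O:6])CCO1>>COC[C:5]1=[N:7][S:2][O:6][C:4]12CCOCC2`. On the left-hand molecule, a chain runs from a methoxy group through a methylene group to C5, which means that C5 carries a methoxymethyl group. C5 is triply bonded to N7. N7 bears the formal positive charge and is joined to S2, which bears the formal negative charge and carries nothing else. The other partner is a six-membered ring with one oxygen atom in it. Its carbonyl carbon, C4, stands between two methylene groups and is double-bonded to O6. The ring oxygen lies two methylene groups away from C4 on each side.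

Now read across the arrow. Two bonds form, C5-C4 and S2-O6. C4-O6 drops to a single bond. C5-N7 is drawn triple on the left and double on the right. The new ring of the product has five members: two carbons, a nitrogen, a sulfur and an oxygen. One of those carbons is shared with the six-membered ring. The product is drawn with no formal charges, and the methoxymethyl group stays where it was.

As drawn, from left to right, this step is a 1,3-dipolar cycloaddition of a nitrile sulfide to a carbonyl group. This way round is one of two ways in which these two partners could add; calculation alone does not settle which way such partners take in an experiment.

Now to the path itself. For all that comes now, unless the sentence names something else, read every energy as electronic energy at B3LYP-D3(BJ)/def2-SVP in the gas phase and every barrier as measured from the complex of the two partners. For the bonds, the bond orders are of Wiberg's kind, in the IAO basis and the charges are IAO charges. The bonds to look at are C5-C4 and S2-O6. The point at 23% of the stretch of the path in which the bonds change has an electronic energy at B3LYP-D3(BJ)/def2-SVP in the gas phase of 22.8 kcal/mol above the complex of the two partners, with 2.31 Å for C5-C4 (bond order 0.14), 2.62 Å for S2-O6 (0.09).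

Where does the transition state lie? The transition state lies at 46% of the stretch of the path in which the bonds change.

How far have the two forming bonds come there? Early or late is judged here by the bond orders: on average the two forming bonds have come 38% of their way at the transition state (early under 40%, late over 60%), which makes it early; the place on the way, in per cent of the stretch, is a second measure.

And how high is the transition state? The calculation gives a barrier that comes to 27.3 kcal/mol in electronic energy above the complex of the two partners at B3LYP-D3(BJ)/def2-SVP in the gas phase. Beside it stands a barrier that comes to 29.2 kcal/mol in electronic energy above the complex of the two partners at ωB97M-V/def2-TZVP//B3LYP-D3(BJ)/def2-SVP in the gas phase. The path runs in one stage.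

Look again at C5-C4 and S2-O6, this time toward the product side. The point at 98% of the stretch of the path in which the bonds change has an electronic energy at B3LYP-D3(BJ)/def2-SVP in the gas phase of 4.6 kcal/mol above the complex of the two partners, with 1.55 Å for C5-C4 (bond order 0.94), 1.92 Å for S2-O6 (0.77).

The point at 98% of that stretch is not the path's end: its energy stands 9.6 kcal/mol above the minimum at the product end of the path. The whole step has a reaction energy that comes to -5.0 kcal/mol in electronic energy between the minima at the two ends of the path at B3LYP-D3(BJ)/def2-SVP in the gas phase. This step's reaction energy is better taken from ωB97M-V/def2-TZVP, which on the same geometries gives -18.5 kcal/mol.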